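I start with what the forecaster could see. It had the two drawn structures, the list of bonds that change, the level and the medium. It had no energy, no length, no bond order. I want to walk the same road and then check each stop.

The reactant is `C/C=C(\C)NC=O`, with labels `C/[CH:3]=[C:4](\C)[NH:8][CH:5]=O`. N8 carries the formyl carbon C5 and is bonded to C4. C4 is double-bonded to C3. Both C3 and C4 carry a methyl group. The product is `[H]/[N:8]=[C:4](/C)[CH:3](C)[CH:5]=O`. There the formyl group sits on C3, and N8 is double-bonded to C4. So I read off the changes. C5-C3 forms. N8-C5 breaks. N8-C4 rises to a double bond. C4-C3 drops to a single bond. The formyl carbon moves from one end of a three-atom chain to the other. The reacting atoms N8, C4, C3 and C5 close a ring of four atoms at the transition state.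

Now the forecaster's reasoning. The forecaster pictured both changes in one event through that small ring. It reasoned that such a ring is an unfavourable arrangement for the electrons. The forecaster thought that only the pi system of the carbonyl group on C5 would make this path reasonable at all. The forecaster argued that the nitrogen lone pair is delocalised into the formyl group and into the alkene in the reactant, and that all of this would have to be given up on the way. The two methyl groups were thought to do hardly anything. From this the forecaster concluded that the barrier should be high.

For the geometry, the forecaster pictured C5 roughly midway between its two partners. It reasoned that bonds to nitrogen are shorter than bonds to carbon, so the breaking bond should be the shorter of the two stretched contacts. The forecaster assumed that the step would cost or release hardly any energy. It thought that a cyclic shift of this kind should have a symmetric transition state.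

That is the forecast. Now I go through the calculation, one stop at a time.

Geometry comes before energy. The forming contact in the optimised saddle point is a C5-C3 distance of 2.10 Å at the transition state, against a C5-C3 distance of 1.53 Å at the product end of the path. The blind forecast of 2.10 Å for C5-C3 at the transition state is exactly the calculated value and counts as a hit. Next I look at the bond that lets go. It starts from an N8-C5 distance of 1.37 Å at the reactant end of the path and the saddle point has an N8-C5 distance of 1.97 Å at the transition state. On that length, the forecast of 1.90 Å for N8-C5 is 0.07 Å shorter than the calculated value and counts as a hit. The structure has a single imaginary frequency of 617i cm-1.

How high does this saddle point lie? I need a convention here: the level is ωB97M-V/def2-TZVP//B3LYP-D3(BJ)/def2-SVP in the gas phase and the energies are given in electronic energy, unless something else is named; a barrier is counted from the minimum at the reactant end of the path. The calculation finds a 66.2 kcal/mol barrier in electronic energy above the minimum at the reactant end of the path at ωB97M-V/def2-TZVP//B3LYP-D3(BJ)/def2-SVP in the gas phase. As for the height, the blind forecast of 40.0 kcal/mol for the barrier in electronic energy above the minimum at the reactant end of the path at ωB97M-V/def2-TZVP//B3LYP-D3(BJ)/def2-SVP in the gas phase lies 26.2 kcal/mol under the calculated value. The two ends of the path are separated by an 8.3 kcal/mol reaction energy in electronic energy between the minima at the two ends of the path at ωB97M-V/def2-TZVP//B3LYP-D3(BJ)/def2-SVP in the gas phase. At this level, the step costs more energy than the forecaster assumed.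

How far have the bonds come at the top? One more convention: charges are IAO charges and bond orders are Wiberg bond orders in the IAO basis, at B3LYP-D3(BJ)/def2-SVP. The computed bond orders show C5-C3 with a bond order of 0.36 at the transition state and N8-C5 with a bond order of 0.41. In terms of progress, C5-C3 stands at 35% of its change in bond order, and N8-C5 stands at 67% of its change in bond order. I commit to the mean as my measure: the two forming and breaking bonds have made 51% of their change in bond order on average. Where the saddle point stands on the path: the blind forecast that the transition state would be central holds: the transition state is central.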